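In the reaction as drawn, `C1C[C:5](=[CH2:3])[C:8](=[CH2:7])C1.CC(=O)[C:2]#[CH:6]>>CC(=O)[C:2]1=[CH:6][CH2:3][C:5]2=[C:8](CCC2)[CH2:7]1`, an acetyl group stands on C2 of the alkyne and a hydrogen on C6, its terminal carbon. As drawn, from left to right, this step is a Diels-Alder reaction with an alkyne as the dienophile. Turning an acyl group about its bond to the alkyne carbon can give more than one saddle point, and only one of them is given here, so its barrier is not shown to be the lowest; in a check of twelve reactions of ester and ketone alkynes (b3lyp-d3bj with def2-svp, three starts each, one group turned) two or three were found, the next about as high as the lowest on ten. The diene partner, `[CH2:3]=[C:5]1CCC[C:8]1=[CH2:7]`, is a cyclopentane ring with two methylene groups on neighbouring ring carbons: C5 bears C3 and C8 bears C7, each by a double bond, and C3 and C7 each carry two hydrogens. C5 and C8 are joined by a single bond, and each is also bonded to a methylene group of the ring. The alkyne partner, `[CH:6]#[C:2]C(C)=O`, is a methyl ketone whose carbonyl carbon is bonded to C2. The product, `CC(=O)[C:2]1=[CH:6][CH2:3][C:5]2=[C:8](CCC2)[CH2:7]1`, is a bicyclic ketone. Two bonds form: C3-C6 and C7-C2. They close a six-membered ring of C2, C6, C3, C5, C8 and C7, which shares the C5-C8 edge with the five-membered ring. C3-C5 and C8-C7 each drop to a single bond, C5-C8 rises to a double bond, and the triple bond C6-C2 is a double bond on the product side. No pair of atoms bonded in the reactants ends unbonded in the product. The geometries come from B3LYP-D3(BJ)/def2-SVP and stay the same at both levels; the energies are electronic, in the gas phase; each reaction energy is taken between the separate, relaxed molecules of the two sides. This step's reaction energy is -70.2 kcal/mol at M06-2X/def2-TZVP and -72.1 kcal/mol at ωB97M-V/def2-TZVP, a shift of -1.9 kcal/mol. For this class (393 counted steps), the same change of level shifts the reaction energy by -3.6 kcal/mol in the median, by -4.7 kcal/mol to -2.4 kcal/mol in eight of ten; this step, not one of those counted, lies over that span. For a further step of this class, the class's rule gives that step's reaction energy at ωB97M-V/def2-TZVP as the one at M06-2X/def2-TZVP less 3.6 kcal/mol, with a margin of 1.2 kcal/mol, as far as that span reaches from the median; such a margin covers the move from one level to the other and says nothing of the error left at the second. Applied to this step, the rule turns -70.2 kcal/mol into -73.8 kcal/mol (less 3.6 kcal/mol); the calculation at ωB97M-V/def2-TZVP has -72.1 kcal/mol; the two values lie 1.7 kcal/mol apart, outside the margin; the rule aside, 1.9 kcal/mol separates the value at M06-2X/def2-TZVP from the value at ωB97M-V/def2-TZVP.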